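The forecaster could see the two drawn molecules, the product, the list of bonds that change, and the level and medium in which the barrier was asked for. It could see no energy, no length and no bond order. The labelled reaction is `C1CC1[C:8]([CH:7]=[CH2:6])=[CH2:4].C[N:3]=[O:2]>>C[N:3]1[CH2:4][C:8](C2CC2)=[CH:7][CH2:6][O:2]1`. In it partner A is `[CH2:6]=[CH:7][C:8](=[CH2:4])C1CC1`, which bears C4, C6, C7 and C8, and partner B is `C[N:3]=[O:2]`, which bears O2 and N3. Read off the drawing, C4 and C6 are the two methylene ends of a four-carbon chain that runs through C8 and C7, and C8 carries the cyclopropyl group. N3 carries a methyl group and is doubly bonded to O2. In the product C4-N3 forms and C6-O2 forms, so a six-membered ring closes that holds N3 and O2 side by side. C8-C7 rises to a double bond, while C4-C8 drops to a single bond, C7-C6 drops to a single bond and N3-O2 drops to a single bond. The reacting atoms form a ring of six atoms at the saddle point, in the exo shape.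

The forecaster reasoned that the cyclopropyl group feeds electron density into the chain of partner A and that the enrichment would be greatest at the methylene end next to the substituted carbon. It thought of nitrogen as the more electrophilic end of partner B. On the carbon-nitrogen side the contact at the saddle point was therefore expected to be the tighter one, and the carbon-oxygen contact was expected to remain clearly longer. The forecaster argued that trading a weak nitrogen-oxygen pi bond and one carbon-carbon pi bond for two sigma bonds should release much energy. The forecaster concluded that the saddle point would be reached while the new bonds are still long, and that it would be early. The forecaster inferred that a cyclic shift of six electrons, in which no charge has to develop completely, should keep the barrier down.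

Geometry comes before energy. The optimised saddle point places C4-N3 at 1.93 Å at the transition state, against C4-N3 at 1.47 Å at the product end of the path. On this contact, the blind forecast of 2.02 Å for C4-N3 at the transition state was 0.09 Å too long, which counts as a hit. Next comes the oxygen end of partner B: the same structure has C6-O2 at 2.33 Å, and the finished ring has C6-O2 at 1.43 Å at the product end of the path. The blind forecast of 2.30 Å for C6-O2 at the transition state was 0.03 Å too short, which counts as a hit.

How far each bond has come is a matter of bond orders; the bond orders are of Wiberg's kind, in the IAO basis and the charges are IAO charges, at B3LYP-D3(BJ)/def2-SVP. By that count C4-N3 has made 50% of its change in bond order at the transition state, and C6-O2 has made 26% of its change in bond order. For the pair, the two forming bonds have made 38% of their change in bond order on average. Within the carbon chain the saddle point shows a C4-C8 bond order of 1.35, a C8-C7 bond order of 1.32 and a C7-C6 bond order of 1.57. Regarding the place of the saddle point on the path, the blind forecast that the transition state would be early holds: this is an early transition state.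

The energies remain, and their convention has to be fixed: what follows is electronic energy at PBE0-D3(BJ)/def2-TZVP on geometries from B3LYP-D3(BJ)/def2-SVP in the gas phase wherever nothing else is named, with each barrier counted from the separated molecules. The ring closure comes with a -39.4 kcal/mol reaction energy in electronic energy between the separate, relaxed molecules of the two sides at PBE0-D3(BJ)/def2-TZVP//B3LYP-D3(BJ)/def2-SVP in the gas phase. The cost of reaching the saddle point can be split between the two molecules. Bending the chain into shape costs an electronic distortion energy of partner A of 20.1 kcal/mol at B3LYP-D3(BJ)/def2-SVP in the gas phase. The nitroso compound contributes an electronic distortion energy of partner B of 3.2 kcal/mol at B3LYP-D3(BJ)/def2-SVP in the gas phase. Against these stands an electronic interaction energy of -13.0 kcal/mol between the two distorted partners at the transition state at B3LYP-D3(BJ)/def2-SVP in the gas phase. The height of the saddle point depends on the functional and the basis set applied to the fixed structures, and one of them yields a barrier in electronic energy above the separated molecules at ωB97M-V/def2-TZVP//B3LYP-D3(BJ)/def2-SVP in the gas phase that comes to 20.8 kcal/mol. At the reference level of this account the calculation arrives at a barrier in electronic energy above the separated molecules at PBE0-D3(BJ)/def2-TZVP//B3LYP-D3(BJ)/def2-SVP in the gas phase that comes to 12.6 kcal/mol. The blind forecast of 9.5 kcal/mol for the barrier in electronic energy above the separated molecules at PBE0-D3(BJ)/def2-TZVP//B3LYP-D3(BJ)/def2-SVP in the gas phase was 3.1 kcal/mol too low.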